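On the drawing `C/[N+:4]([O-:2])=[CH:7]/c1ccc(F)cc1.COC[C:1]#[CH:8]>>COC[C:1]1=[CH:8][C@H:7](c2ccc(F)cc2)[N:4](C)[O:2]1`, C7 carries a hydrogen and a fluorophenyl ring and is double-bonded to N4, which bears a methyl group and O2. N4 has the formal positive charge and O2 the negative one. On the other partner, C8 is the end of the triple bond and holds one hydrogen, while C1 carries a methoxymethyl group.

As drawn, from left to right, this step is a 1,3-dipolar cycloaddition of a nitrone to an alkyne.

Two bonds form, C7-C8 and O2-C1, and the product is a five-membered ring closed through N4. C7-N4 drops to a single bond, and C1-C8 drops from a triple to a double bond.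

The forecaster reasoned that the fluorophenyl ring on C7 would conjugate with the nitrone and raise the barrier a little. The forecaster judged the methoxymethyl group to do little for the triple bond. The forecaster assumed an essentially unactivated alkyne. The forecaster argued that two new single bonds should outweigh the two pi bonds given up. The forecaster thought the weak nitrogen-oxygen bond and the new ring should temper this gain.

Unless something else is named, an energy here is an electronic energy at ωB97M-V/def2-TZVP on geometries from B3LYP-D3(BJ)/def2-SVP in the gas phase and a barrier is counted from the separated molecules.

On that footing, the calculation finds a barrier of 13.5 kcal/mol in electronic energy above the separated molecules at ωB97M-V/def2-TZVP//B3LYP-D3(BJ)/def2-SVP in the gas phase. The blind forecast of 15.0 kcal/mol for the barrier in electronic energy above the separated molecules at ωB97M-V/def2-TZVP//B3LYP-D3(BJ)/def2-SVP in the gas phase lies 1.5 kcal/mol over the calculated value and counts as a hit.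

Zero-point energy is the vibrational energy that a molecule keeps even at absolute zero. With that term counted, the step shows a barrier of 14.2 kcal/mol in electronic energy with zero-point energy above the separated molecules at ωB97M-V/def2-TZVP//B3LYP-D3(BJ)/def2-SVP in the gas phase. Enthalpy comes next, with a barrier of 13.8 kcal/mol in enthalpy above the separated molecules at ωB97M-V/def2-TZVP//B3LYP-D3(BJ)/def2-SVP in the gas phase.

Free energy is the number a synthetic chemist reaches for, and the harmonic treatment gives a barrier of 26.8 kcal/mol in free energy (harmonic, 1 atm) above the separated molecules at ωB97M-V/def2-TZVP//B3LYP-D3(BJ)/def2-SVP in the gas phase. At B3LYP-D3(BJ)/def2-SVP in the gas phase, free energy (harmonic, 1 atm) in place of electronic energy raises the barrier, counted from the separated molecules, by 13.3 kcal/mol. With the low modes after Grimme, the step has a barrier of 27.8 kcal/mol in free energy (low modes after Grimme, 1 atm) above the separated molecules at ωB97M-V/def2-TZVP//B3LYP-D3(BJ)/def2-SVP in the gas phase.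

A change of standard state then brings a barrier of 24.9 kcal/mol in free energy (harmonic, 1 M) above the separated molecules at ωB97M-V/def2-TZVP//B3LYP-D3(BJ)/def2-SVP in the gas phase. The same change with the low modes after Grimme brings a barrier of 25.9 kcal/mol in free energy (low modes after Grimme, 1 M) above the separated molecules at ωB97M-V/def2-TZVP//B3LYP-D3(BJ)/def2-SVP in the gas phase.

That leaves the question of where the step leads. The path ends at a reaction energy of -42.7 kcal/mol in electronic energy between the minima at the two ends of the path at ωB97M-V/def2-TZVP//B3LYP-D3(BJ)/def2-SVP in the gas phase. A second value for the same ends is a reaction energy of -37.9 kcal/mol in electronic energy between the minima at the two ends of the path at B3LYP-D3(BJ)/def2-SVP in the gas phase. The two sides show a reaction energy of -48.4 kcal/mol in electronic energy between the separate, relaxed molecules of the two sides at ωB97M-V/def2-TZVP//B3LYP-D3(BJ)/def2-SVP in the gas phase. The blind forecast of -40.0 kcal/mol for the reaction energy in electronic energy between the separate, relaxed molecules of the two sides at ωB97M-V/def2-TZVP//B3LYP-D3(BJ)/def2-SVP in the gas phase lies 8.4 kcal/mol over the calculated value.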